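Question: for the step `CC(=O)c1cc[c:7]([O:2]/[C:8](C(F)(F)F)=[N:6]/C)cc1>>CC(=O)c1cc[c:7]([N:6](C)[C:8](C(F)(F)F)=[O:2])cc1`, what barrier and what reaction energy does the calculation give at each of three levels of theory?

In the reactant, the ring carbon C7 carries O2, and the carbon opposite C7 on the six-membered ring bears an acetyl group. O2 is joined to C8, which carries a trifluoromethyl group and is double-bonded to N6; N6 bears a methyl group. In the product, the same ring carbon carries N6, which keeps its methyl group, and C8, still bearing the trifluoromethyl group, is double-bonded to O2. Both sides hold the same atoms. C7-N6 forms and C7-O2 breaks, while O2-C8 rises to a double bond and C8-N6 drops to a single bond. No bond of the acetyl group changes as drawn.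

The step drawn here, read from left to right, is a Chapman rearrangement.

The saddle point and the minima on both sides were optimised at B3LYP-D3(BJ)/def2-SVP, and every other level is a single point on those geometries. How high is the saddle point at the level of its own optimisation, and what do M06-2X/6-31G(d) and ωB97X-D/def2-TZVP return?

For what comes next, barriers are counted from the reactant at its lowest located minimum; unless something else is named they are given in electronic energy, in the gas phase, at B3LYP-D3(BJ)/def2-SVP. The saddle point carries a barrier of 41.8 kcal/mol in electronic energy above the reactant at its lowest located minimum at B3LYP-D3(BJ)/def2-SVP in the gas phase. On the same geometries, the calculation arrives at a barrier of 45.9 kcal/mol in electronic energy above the reactant at its lowest located minimum at M06-2X/6-31G(d)//B3LYP-D3(BJ)/def2-SVP in the gas phase. The remaining single point yields a barrier of 41.2 kcal/mol in electronic energy above the reactant at its lowest located minimum at ωB97X-D/def2-TZVP//B3LYP-D3(BJ)/def2-SVP in the gas phase.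

Now the two sides of the step. Product set against reactant, the calculation returns a reaction energy in electronic energy between the separate, relaxed molecules of the two sides at B3LYP-D3(BJ)/def2-SVP in the gas phase that comes to -20.7 kcal/mol. The next single point yields a reaction energy in electronic energy between the separate, relaxed molecules of the two sides at M06-2X/6-31G(d)//B3LYP-D3(BJ)/def2-SVP in the gas phase that comes to -18.5 kcal/mol. The remaining one comes out with a reaction energy in electronic energy between the separate, relaxed molecules of the two sides at ωB97X-D/def2-TZVP//B3LYP-D3(BJ)/def2-SVP in the gas phase that comes to -21.3 kcal/mol.

How far does each single-point barrier lie from the one at the level of the optimisation? Taking the levels in the same order, set against B3LYP-D3(BJ)/def2-SVP, M06-2X/6-31G(d)//B3LYP-D3(BJ)/def2-SVP raises the barrier, counted from the reactant at its lowest located minimum, by 4.1 kcal/mol, both in electronic energy in the gas phase. For the remaining level, set against B3LYP-D3(BJ)/def2-SVP, ωB97X-D/def2-TZVP//B3LYP-D3(BJ)/def2-SVP moves the barrier, counted from the reactant at its lowest located minimum, by 0.6 kcal/mol, which counts as about the same, both in electronic energy in the gas phase.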